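`C/[N+:4]([CH2-:6])=[CH:7]\[C:1](C)=O.C1COC([C:5]#[CH:3])O1`

Two bonds have to be made, C7-C3 and C6-C5, and none is drawn as broken: `C/[N+:4]([CH2-:6])=[CH:7]\[C:1](C)=O.C1COC([C:5]#[CH:3])O1>>C[N:4]1[CH2:6][C:5](C2OCCO2)=[CH:3][C@H:7]1[C:1](C)=O`. As drawn, from left to right, this step is a 1,3-dipolar cycloaddition of an azomethine ylide to an alkyne. The ylide `[CH2-:6]/[N+:4](C)=[CH:7]/[C:1](C)=O` carries a formal positive charge on N4 and a formal negative charge on C6, a methylene end. N4 also bears a methyl group and is double-bonded to C7. C7 bears one hydrogen and an acetyl group, whose carbonyl carbon is C1. The alkyne `[CH:3]#[C:5]C1OCCO1` is terminal: C3 bears a hydrogen, and C5 bears a dioxolane ring through the ring carbon that stands between the two oxygens. C3-C5, a triple bond in this partner, drops to a double bond, and the ylide's N4-C7 double bond drops to a single bond. In the product `C[C:1](=O)[C@@H:7]1[CH:3]=[C:5](C2OCCO2)[CH2:6][N:4]1C` a five-membered ring of N4, C6, C5, C3 and C7 is new. N4 is a neutral amine nitrogen with its methyl group, and C6 is a ring methylene joined to C5. C5 keeps the dioxolane ring, C3 bears its hydrogen and C7, and C7 is now a stereocentre carrying the acetyl group. Counted from the complex of the two partners: electronic energies, gas phase, geometries from B3LYP-D3(BJ)/def2-SVP throughout. This step's barrier reads 8.2 kcal/mol at M06-2X/def2-TZVP and 7.9 kcal/mol at ωB97M-V/def2-TZVP, a move by -0.3 kcal/mol. Computed alike, 37 steps of its class show a median move of -0.3 kcal/mol; eight of ten are found in the span from -0.8 kcal/mol to -0.1 kcal/mol: this step lies inside that span. In the median the class hardly moves, by -0.3 kcal/mol: what matters is the allowance; for a next step of this class computed alike, add the class's median to its barrier at M06-2X/def2-TZVP and allow 0.5 kcal/mol either way for the barrier at ωB97M-V/def2-TZVP: the sum lay that near in eight of ten or more of the steps counted. The bare distance between this step's two barriers is 0.3 kcal/mol; counting the median in, the sum is 7.9 kcal/mol, the distance 0.0 kcal/mol: within the allowance. This step is itself among the 37 steps counted.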